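Which bonds have to be made and which broken in `c1coc(/[CH:2]=[CH:7]/[CH:5]=[CH2:9])c1.O=C(C(F)(F)F)[CH:6]=[CH2:4]>>O=C(C(F)(F)F)[C@H:6]1[CH2:9][CH:5]=[CH:7][C@H:2](c2ccco2)[CH2:4]1`? Reading the labels across the arrow, two bonds form: C9-C6 and C2-C4. The drawing shows no bond breaking outright, yet C9-C5, C7-C2 and C6-C4 each drop to a single bond, and C5-C7 rises to a double bond. C2 keeps its furan ring and C6 keeps its trifluoroacetyl group, and the product carries a six-membered carbocycle made of C2, C7, C5, C9, C6 and C4.

The step drawn here, read from left to right, is a Diels-Alder reaction.

The saddle point and the minima on both sides were optimised at B3LYP-D3(BJ)/def2-SVP, and each of the other levels here is a single point on those structures. At the saddle point the reacting atoms form a ring of six atoms, and the shape is exo, with the trifluoroacetyl carbonyl group s-cis to the reacting double bond beside it.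

What has to be known now? How high is the barrier at the level that produced the structures? What does each other level give on them? And how large is each difference?

Here the level is B3LYP-D3(BJ)/def2-SVP in the gas phase, energies are told in electronic energy and a barrier is measured from the separated molecules, save where something else is named. For the starting number, the calculation finds a barrier of 9.2 kcal/mol at B3LYP-D3(BJ)/def2-SVP in the gas phase, in electronic energy, above the separated molecules.

Keep the basis set and change the functional: what then? This single point yields a barrier of 6.9 kcal/mol at PBE0-D3(BJ)/def2-SVP//B3LYP-D3(BJ)/def2-SVP in the gas phase, in electronic energy, above the separated molecules. A further functional on that basis set brings a barrier of 12.6 kcal/mol at ωB97X-D/def2-SVP//B3LYP-D3(BJ)/def2-SVP in the gas phase, in electronic energy, above the separated molecules. The remaining level differs in functional and in basis set, and the same structures there carry a barrier of 15.1 kcal/mol at ωB97M-V/def2-TZVP//B3LYP-D3(BJ)/def2-SVP in the gas phase, in electronic energy, above the separated molecules.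

Now the reaction energies. What separates the two sides of the arrow? The starting level has a -39.5 kcal/mol reaction energy at B3LYP-D3(BJ)/def2-SVP in the gas phase, in electronic energy, between the separate, relaxed molecules of the two sides. The single points, in the same sequence, begin with a -50.0 kcal/mol reaction energy at PBE0-D3(BJ)/def2-SVP//B3LYP-D3(BJ)/def2-SVP in the gas phase, in electronic energy, between the separate, relaxed molecules of the two sides. Then comes a -49.4 kcal/mol reaction energy at ωB97X-D/def2-SVP//B3LYP-D3(BJ)/def2-SVP in the gas phase, in electronic energy, between the separate, relaxed molecules of the two sides. The sequence closes with a -43.4 kcal/mol reaction energy at ωB97M-V/def2-TZVP//B3LYP-D3(BJ)/def2-SVP in the gas phase, in electronic energy, between the separate, relaxed molecules of the two sides.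

How large is the gap between each of these barriers and the starting one? Taking the levels in the same sequence, in electronic energy in the gas phase, the change from B3LYP-D3(BJ)/def2-SVP to PBE0-D3(BJ)/def2-SVP//B3LYP-D3(BJ)/def2-SVP lowers the barrier, counted from the separated molecules, by 2.3 kcal/mol. For the second single point, in electronic energy in the gas phase, the change from B3LYP-D3(BJ)/def2-SVP to ωB97X-D/def2-SVP//B3LYP-D3(BJ)/def2-SVP raises the barrier, counted from the separated molecules, by 3.4 kcal/mol. For the third, in electronic energy in the gas phase, the change from B3LYP-D3(BJ)/def2-SVP to ωB97M-V/def2-TZVP//B3LYP-D3(BJ)/def2-SVP raises the barrier, counted from the separated molecules, by 5.9 kcal/mol.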